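`Clc1ccccc1[N:2]=[N+:9]=[N-:7].C[C:3](C=O)=[CH2:5]`

Let us start with what stands on the board. The azide is joined through N2 to a phenyl ring that has a chlorine on the carbon next to the point of attachment; N9 is the middle nitrogen and N7 the terminal one. On the alkene, C5 is a bare methylene end, while C3 carries a methyl group and a formyl group. The step as drawn is `Clc1ccccc1[N:2]=[N+:9]=[N-:7].C[C:3](C=O)=[CH2:5]>>C[C@:3]1(C=O)[N:7]=[N:9][N:2](c2ccccc2Cl)[CH2:5]1`. As drawn, from left to right, this step is a 1,3-dipolar cycloaddition of an azide to an alkene.

Reading across the arrow, N2-C5 and N7-C3 are the two new bonds. C5-C3 drops to a single bond, as does N2-N9, and the product has a ring of five atoms: C3, N7, N9, N2 and C5.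

We locate the saddle point and the minima on both sides at B3LYP-D3(BJ)/def2-SVP. At the saddle point the reacting atoms form a ring of five atoms, and the arrangement is s-cis: the oxygen of the carbonyl group on C3 lies on the same side of its bond to C3 as the double bond C5-C3. Every other level here is a single point on those geometries.

So what is open? How high is the barrier at each level, and what is the reaction energy? Here the level is B3LYP-D3(BJ)/def2-SVP in the gas phase, energies are told in electronic energy and a barrier is measured from the separated molecules, save where something else is named. For the barrier, the calculation gives a barrier of 12.5 kcal/mol above the separated molecules, in electronic energy at B3LYP-D3(BJ)/def2-SVP in the gas phase. The step as a whole comes with a reaction energy that comes to -23.6 kcal/mol between the separate, relaxed molecules of the two sides, in electronic energy at B3LYP-D3(BJ)/def2-SVP in the gas phase.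

Now we change the functional and stay on the same basis set. Here we find a barrier of 12.3 kcal/mol above the separated molecules, in electronic energy at PBE0-D3(BJ)/def2-SVP//B3LYP-D3(BJ)/def2-SVP in the gas phase. The two sides stand at a reaction energy that comes to -31.3 kcal/mol between the separate, relaxed molecules of the two sides, in electronic energy at PBE0-D3(BJ)/def2-SVP//B3LYP-D3(BJ)/def2-SVP in the gas phase. With B3LYP-D3(BJ)/def2-SVP as the reference, PBE0-D3(BJ)/def2-SVP//B3LYP-D3(BJ)/def2-SVP moves the barrier, counted from the separated molecules, by no more than 0.2 kcal/mol, in electronic energy in the gas phase: the two values count as about the same.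

What happens when we keep that functional and change only the basis set? On the same geometries we now read a barrier of 15.5 kcal/mol above the separated molecules, in electronic energy at PBE0-D3(BJ)/def2-TZVP//B3LYP-D3(BJ)/def2-SVP in the gas phase. For the two sides we have a reaction energy that comes to -27.0 kcal/mol between the separate, relaxed molecules of the two sides, in electronic energy at PBE0-D3(BJ)/def2-TZVP//B3LYP-D3(BJ)/def2-SVP in the gas phase. With B3LYP-D3(BJ)/def2-SVP as the reference, PBE0-D3(BJ)/def2-TZVP//B3LYP-D3(BJ)/def2-SVP gives a barrier, counted from the separated molecules, that is 3.0 kcal/mol higher, in electronic energy in the gas phase.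

Next on the board is another functional with its own basis set. On those geometries we come to a barrier of 17.0 kcal/mol above the separated molecules, in electronic energy at M06-2X/6-311+G(d,p)//B3LYP-D3(BJ)/def2-SVP in the gas phase. Its figure for the two sides is a reaction energy that comes to -28.4 kcal/mol between the separate, relaxed molecules of the two sides, in electronic energy at M06-2X/6-311+G(d,p)//B3LYP-D3(BJ)/def2-SVP in the gas phase. With B3LYP-D3(BJ)/def2-SVP as the reference, M06-2X/6-311+G(d,p)//B3LYP-D3(BJ)/def2-SVP gives a barrier, counted from the separated molecules, that is 4.5 kcal/mol higher, in electronic energy in the gas phase.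

One level remains, and we ask it the same two questions. Its answer for the saddle point is a barrier of 20.4 kcal/mol above the separated molecules, in electronic energy at ωB97X-D/def2-TZVP//B3LYP-D3(BJ)/def2-SVP in the gas phase. For the two sides we write down a reaction energy that comes to -25.2 kcal/mol between the separate, relaxed molecules of the two sides, in electronic energy at ωB97X-D/def2-TZVP//B3LYP-D3(BJ)/def2-SVP in the gas phase. With B3LYP-D3(BJ)/def2-SVP as the reference, ωB97X-D/def2-TZVP//B3LYP-D3(BJ)/def2-SVP gives a barrier, counted from the separated molecules, that is 7.9 kcal/mol higher, in electronic energy in the gas phase.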